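What does the step `C(c1n(Cc2ccc(cc2)-c2ccccc2-c2[nH]nnn2)c([C@H](CCC)O)n[c:4]1[Cl:8])O.C1CCC[NH:2]1>>[C@H](CCC)(c1n[c:4](c(n1Cc1ccc(-c2ccccc2-c2nnn[nH]2)cc1)CO)[NH+:2]1CCCC1)O.[Cl-:8]` cost, and what does its transition state look like? The forecaster could see the structures, the level, the medium and the bonds that change; it could see no number of the calculation. What happens here is an attack by a neutral amine at a chlorine-bearing heteroaryl carbon. In the substrate C4 is a carbon of the imidazole ring, bonded to Cl8, to a ring nitrogen and to the ring carbon that carries the hydroxymethyl group. In the pyrrolidine N2 is the ring nitrogen and carries one hydrogen. In the products C4-N2 is a new bond, N2 bears a formal positive charge and keeps its hydrogen, and Cl8 is a chloride ion.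

The forecaster judged the imidazole ring a poor partner for this attack. It reasoned that the pyrrole-type nitrogen pushed density into the ring and that no nitro group or similar acceptor was there to hold the incoming charge. It thought the neighbouring ring nitrogen would help only somewhat. The forecaster argued that charge separation in the gas phase would be very costly. It pictured a transition state that carried much of a developing ion pair, and it expected that pair to be held together only by Coulomb attraction. The forecaster concluded that this cost would weigh heavily on the barrier. The forecaster reasoned that the ring carbon could not accept the nucleophile well until the chloride was substantially departing. It expected C4-N2 to be fairly short at the saddle point, and it expected C4-Cl8 to be strongly stretched. The forecaster thought the chloride needed that stretch to take up the negative charge.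

Behind both geometries and energies stands OrbMol v2 (a neural network potential). The zero is the separate molecules, in gas-phase electronic energy. For the step as drawn, the calculation returns a barrier that comes to 28.8 kcal/mol. The blind forecast of 45.0 kcal/mol for the barrier proved 16.2 kcal/mol too high. A single initial conformer underlies the barrier.

GFN2-xTB supplied both the charges and the Wiberg bond orders. The pyrrolidine has given up electron density at the transition state, and the substrate has taken up electron density at the saddle point. For the nitrogen, the optimised structures show C4-N2 of length 1.45 Å in the path's last minimum and a C4-N2 distance of 1.76 Å at the saddle. The guess of 1.65 Å for C4-N2 came out 0.11 Å too short. The same bond comes with C4-N2 with a bond order of 0.52. The other bond at C4 comes with C4-Cl8 with a bond order of 0.77. For the chlorine, the computed geometries give a C4-Cl8 distance of 1.72 Å at the reactant end and a C4-Cl8 distance of 1.90 Å in the transition state. The forecast of 2.35 Å for C4-Cl8 ended up 0.45 Å too long. The potential imitates ωB97M-V/def2-TZVPD. The energy of the saddle point was lowered by three tenths of a kcal/mol, to agree with DFT on steps of this kind.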